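Five atoms make up the ring in which the bonds change, and the labels of the reaction mark them: `[CH:7]#[N+:8][NH-:1].CO[C@@H](C)[CH:2]=[O:3]>>CO[C@@H](C)[C@@H:2]1[NH:1][N:8]=[CH:7][O:3]1`. The step drawn here, read from left to right, is a 1,3-dipolar cycloaddition of a nitrile imine to a carbonyl group.

In the left partner, C7 carries one hydrogen and is drawn with a triple bond to N8. N8 bears the formal positive charge, and its neighbour N1, which carries one hydrogen, bears the formal negative charge. In the right partner, C2 is the aldehyde carbon, doubly bonded to O3. Its neighbour is a stereocentre with a methoxy group and a methyl group, and this stereocentre stands outside the ring of changing bonds. Two bonds form: C7-O3 closes one side of the ring and N1-C2 closes the other. O3-C2 drops to a single bond, and C7-N8 is drawn as a double bond on the product side. The product `CO[C@@H](C)[C@@H:2]1[NH:1][N:8]=[CH:7][O:3]1` therefore holds a five-membered ring that runs from C2 through N1, N8, C7 and O3 back to C2.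

One saddle point may be quoted as several numbers, all correct. How high does this one stand? From which starting point is that height counted? How far does the number move when the same geometries are taken to other levels?

A number needs a convention: barriers are counted from the separated molecules; unless something else is named they are given in electronic energy, in the gas phase, at ωB97M-V/def2-TZVP//B3LYP-D3(BJ)/def2-SVP. On that convention the step has a barrier of 5.6 kcal/mol in electronic energy above the separated molecules at ωB97M-V/def2-TZVP//B3LYP-D3(BJ)/def2-SVP in the gas phase. The two partners also meet in a complex on the way to the saddle point, and that minimum is a starting point of its own. Counted from there, the step has a barrier of 11.0 kcal/mol in electronic energy above the complex of the two partners at ωB97M-V/def2-TZVP//B3LYP-D3(BJ)/def2-SVP in the gas phase. The optimisation of the geometries carries an energy of its own, and there the step has a barrier of 3.7 kcal/mol in electronic energy above the separated molecules at B3LYP-D3(BJ)/def2-SVP in the gas phase. Counted from the complex of the two partners the barrier in electronic energy at B3LYP-D3(BJ)/def2-SVP in the gas phase is 7.2 kcal/mol higher than counted from the separated molecules. Keep basis-set superposition in mind: with a double-zeta basis, partners that sit close use each other's basis functions, so the complex and the saddle point both come out a few kcal/mol too low relative to the separated molecules.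

The next question concerns the level alone, with every structure held fixed. With the saddle point and the minima on both sides kept as optimised at B3LYP-D3(BJ)/def2-SVP, the barrier in electronic energy above the separated molecules in the gas phase comes to 3.7 kcal/mol at B3LYP-D3(BJ)/def2-SVP, 6.3 kcal/mol at B3LYP-D3(BJ)/def2-TZVP, 3.4 kcal/mol at PBE0-D3(BJ)/def2-SVP, 8.8 kcal/mol at ωB97X-D/def2-TZVP and 5.6 kcal/mol at ωB97M-V/def2-TZVP. Each value can then be set against the level of the geometries. Take the basis set on its own: going from B3LYP-D3(BJ)/def2-SVP to B3LYP-D3(BJ)/def2-TZVP//B3LYP-D3(BJ)/def2-SVP, in electronic energy in the gas phase, raises the barrier, counted from the separated molecules, by 2.6 kcal/mol. Take the functional on its own: going from B3LYP-D3(BJ)/def2-SVP to PBE0-D3(BJ)/def2-SVP//B3LYP-D3(BJ)/def2-SVP, in electronic energy in the gas phase, moves the barrier, counted from the separated molecules, by 0.3 kcal/mol, which counts as about the same. Now exchange functional and basis set at once: going from B3LYP-D3(BJ)/def2-SVP to ωB97X-D/def2-TZVP//B3LYP-D3(BJ)/def2-SVP, in electronic energy in the gas phase, raises the barrier, counted from the separated molecules, by 5.1 kcal/mol.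

What remains is where the step leads. The path shows a reaction energy in electronic energy between the minima at the two ends of the path at B3LYP-D3(BJ)/def2-SVP in the gas phase that comes to -45.5 kcal/mol. The step also has a reaction energy in electronic energy between the minima at the two ends of the path at ωB97M-V/def2-TZVP//B3LYP-D3(BJ)/def2-SVP in the gas phase that comes to -53.1 kcal/mol.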